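`C[N-:8][N+:4]#[C:2]C(F)(F)F.[CH:5]#[CH:9]`

A methyl group on N8 and a trifluoromethyl group on C2 are the groups at the reacting atoms in `C[N-:8][N+:4]#[C:2]C(F)(F)F.[CH:5]#[CH:9]>>C[n:8]1[n:4][c:2](C(F)(F)F)[cH:5][cH:9]1`. As drawn, from left to right, this step is a 1,3-dipolar cycloaddition of a nitrile imine to an alkyne.

Take the nitrile imine `C[N-:8][N+:4]#[C:2]C(F)(F)F` as a chain of three reacting atoms: N8, N4 and C2. N8, at one end, bears the methyl group and a formal negative charge. N4 stands between N8 and C2, carries a formal positive charge and has no substituent of its own. C2, at the other end, is tied to N4 by a triple bond as drawn and bears the trifluoromethyl group, whose three fluorine atoms all sit on the one carbon attached to C2. The methyl carbon and the carbon of the trifluoromethyl group are both outside the set of reacting atoms. The alkyne `[CH:5]#[CH:9]` brings two reacting atoms, C5 and C9, joined by a triple bond, each with one hydrogen and no other group.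

Two bonds form, each between an end of the chain and a carbon of the alkyne: C2-C5 joins the carbon end to C5, and N8-C9 joins the nitrogen end to C9. The triple bond C2-N4 drops to a double bond, and the triple bond C5-C9 drops to a double bond. N4 and N8 remain joined to each other. At the saddle point the reacting atoms form a ring of five atoms. The product `C[n:8]1[n:4][c:2](C(F)(F)F)[cH:5][cH:9]1` carries no formal charge and has a new five-membered ring of two nitrogen and three carbon atoms, with the methyl group on N8, the trifluoromethyl group on C2, and one hydrogen each on C5 and C9.

B3LYP-D3(BJ)/def2-SVP, gas phase, for energies, geometries and harmonic frequencies alike; in this class two molecules meet at the saddle point, and both barriers count from the separated molecules. Vibrations keep half a quantum each even at absolute zero: the zero-point energy; its change on the way to the saddle point goes into the barrier. In electronic energy 3.2 kcal/mol, with zero-point energy 3.9 kcal/mol: this reaction's correction comes to +0.7 kcal/mol. 108 reactions of the class are counted: their median correction is +0.8 kcal/mol, and four of five run from +0.5 kcal/mol to +1.1 kcal/mol. For a further reaction of the class: its electronic barrier plus 0.8 kcal/mol, margin 0.3 kcal/mol: enough in at least four of five counted reactions. This reaction's own sum, 4.0 kcal/mol, misses the computed 3.9 kcal/mol by 0.1 kcal/mol: inside the margin.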